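Take nothing on trust, and start with what has to be made and broken in `C[C:2](=O)[O:1]/[CH:5]=[CH:7]\[C:6](c1cc(F)cc(F)c1)=[O:4]>>C[C:2](=O)[O:4]/[C:6](c1cc(F)cc(F)c1)=[CH:7]\[CH:5]=[O:1]`: O4-C2 forms and O1-C2 breaks. As drawn, from left to right, this step is a 1,5-shift of an acyl group between the two oxygens of an enol ester of a 1,3-dicarbonyl compound.

Check the drawing atom by atom. On the left, C2 is the acyl carbon, carrying a methyl group and its own carbonyl oxygen, and its single link to the chain runs through O1. O1 sits on C5, C5 is double-bonded to C7, C7 is joined to C6, and C6 carries the difluorophenyl ring and the carbonyl oxygen O4. On the right, C2 sits on O4, O4 sits on C6, C6 is double-bonded to C7, C7 is joined to C5, and C5 is an aldehyde carbon with O1 as its carbonyl oxygen. Count the atoms of the chain: O1, C5, C7, C6 and O4 make five, and C2 has to pass from one end of these five to the other. The chain itself has to change as well, as drawn: C5-O1 rises to a double bond, C6-C7 rises to a double bond, O4-C6 drops to a single bond and C7-C5 drops to a single bond. The methyl group and the difluorophenyl ring keep their bonds in the drawing, and neither side gains or loses an atom.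

Distances and energies have to come from the calculation. The level is B3LYP-D3(BJ)/def2-SVP in the gas phase and the energies are given in electronic energy, unless something else is named; a barrier is counted from the minimum at the reactant end of the path. Further, by bond order is meant the Wiberg bond order in the IAO basis, by charge the IAO charge.

The atom to watch is C2. Which distances and bond orders link it to O4 and O1 near the start of the stretch in which the bonds change? At 2% of the stretch of the path in which the bonds change the electronic energy at B3LYP-D3(BJ)/def2-SVP in the gas phase is 2.7 kcal/mol above the minimum at the reactant end of the path, with O4-C2 at 2.33 Å (bond order 0.06), O1-C2 at 1.42 Å (0.88).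

Where along that stretch does the transition state lie? The transition state comes at 53% of the stretch of the path in which the bonds change, and judged by how far the bond changes have come, the transition state is central. Along the path the bonds change in one stage.

How high does the transition state stand above the reactant end? The calculation gives a barrier in electronic energy above the minimum at the reactant end of the path at B3LYP-D3(BJ)/def2-SVP in the gas phase that comes to 12.3 kcal/mol. Beside it stands a barrier in electronic energy above the minimum at the reactant end of the path at ωB97M-V/def2-TZVP//B3LYP-D3(BJ)/def2-SVP in the gas phase that comes to 14.7 kcal/mol.

And what links C2 to O4 and O1 further along the stretch? At 75% of the stretch of the path in which the bonds change the electronic energy at B3LYP-D3(BJ)/def2-SVP in the gas phase is 6.9 kcal/mol above the minimum at the reactant end of the path, with O4-C2 at 1.51 Å (bond order 0.77), O1-C2 at 2.09 Å (0.16). At 75% of that stretch the path is not yet at its end: the energy there lies 6.7 kcal/mol above the minimum at the product end of the path. The calculation finds a reaction energy of 0.2 kcal/mol in electronic energy between the minima at the two ends of the path at B3LYP-D3(BJ)/def2-SVP in the gas phase.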